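`O=[C:2](O)[O:3][CH2:9][O:5]O`

A: Begin with the ring in which the bonds change: C2, O3, C9 and O5, four atoms at the transition state. The reactant is `O=[C:2](O)[O:3][CH2:9][O:5]O`. In it C2 is the carbonyl carbon of the carbonic acid part and carries O3. O3 is joined to the methylene carbon C9, and C9 carries O5, the inner oxygen of the hydroperoxy group.

B: And the products?

A: They are `[O:3]=[CH2:9]` and `O=[C:2](O)[O:5]O`. The whole change is `O=[C:2](O)[O:3][CH2:9][O:5]O>>[O:3]=[CH2:9].O=[C:2](O)[O:5]O`.

B: Then let me read the bonds off the drawings. C2-O5 forms. C2-O3 breaks. C9-O5 breaks. C9-O3 is single in the reactant and rises to a double bond in the aldehyde. C2 trades one oxygen for the other, and C9 keeps O3 while it gives up O5.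

A: Yes. Three of the ring's four edges are made or lost, and the fourth changes its order.

B: My questions, then. Where do C2 and O5 stand at the reactant end of the stretch? Does the path run through one stage or through several? Where on it does the transition state lie? How high is the barrier?

A: Two conventions before any number. For the bonds, bond orders are Wiberg bond orders in the IAO basis and charges are IAO charges. For the energies, barriers are counted from the minimum at the reactant end of the path; unless something else is named they are given in electronic energy, in the gas phase, at B3LYP-D3(BJ)/def2-SVP.

B: Now the reactant end. Look across the ring from C2 to O5, and at the two bonds that are to go.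

A: In the calculation, at 2% of the stretch of the path in which the bonds change the electronic energy at B3LYP-D3(BJ)/def2-SVP in the gas phase is 12.6 kcal/mol above the minimum at the reactant end of the path, with C2-O5 at 2.41 Å (bond order 0.02), C2-O3 at 1.37 Å (0.97), C9-O5 at 1.40 Å (1.00).

B: What is the shape of the path from there on?

A: As computed, the path has a single stage.

B: Is there a marker for each bond along that stretch?

A: There is one for each of the three. For the bond to the departing oxygen, C2-O3 reaches half of its change at 49% of the stretch of the path in which the bonds change. For the new bond, C2-O5 reaches half of its change at 61% of that stretch. For the bond at the methylene carbon, C9-O5 reaches half of its change at 64% of that stretch.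

B: Where does the top of the path come?

A: On the same scale, the transition state comes at 64% of that stretch. As to its character, judged by how far the bond changes have come, the transition state is central.

B: How high is it?

A: The optimised saddle point stands for a barrier in electronic energy above the minimum at the reactant end of the path at B3LYP-D3(BJ)/def2-SVP in the gas phase that comes to 56.2 kcal/mol. A single-point energy on the same geometries yields a barrier in electronic energy above the minimum at the reactant end of the path at ωB97M-V/def2-TZVP//B3LYP-D3(BJ)/def2-SVP in the gas phase that comes to 57.3 kcal/mol.

B: One look remains, at the product end. There the thing to see is the distance of O3 and C9 from the atoms they have left, and the length of the bond that C2 now holds to O5.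

A: On that side of the path, at 97% of the stretch of the path in which the bonds change the electronic energy at B3LYP-D3(BJ)/def2-SVP in the gas phase is 34.0 kcal/mol above the minimum at the reactant end of the path, with C2-O5 at 1.41 Å (bond order 0.92), C2-O3 at 2.38 Å (0.02), C9-O5 at 2.17 Å (0.09).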